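Which bonds have to be made and broken in `C[C:2]#[N+:8][CH2-:9].C1CO[CH:5]=[CH:7]C1>>C[C:2]1=[N:8][CH2:9][C@@H:5]2OCCC[C@H:7]12`, and how far does its barrier depend on the kind of calculation?

The bonds to make are C2-C7 and C9-C5. As drawn, from left to right, this step is a 1,3-dipolar cycloaddition of a nitrile ylide to an alkene. Nothing is broken outright: C7-C5 drops to a single bond. One molecule is the ylide: C2 carries a methyl group and is triply bonded to N8, which bears the positive charge, and N8 is joined to C9, a methylene end with the negative charge. The other molecule is a six-membered ring holding one oxygen, with its only double bond between C5 and C7. C5 bears the ring oxygen and one hydrogen; C7 bears one hydrogen and a ring methylene group. The new bonds close a five-membered ring of C2, N8, C9, C5 and C7, which shares C5 and C7 with the oxygen ring. In the product, C2 bears its methyl group and a double bond to N8, C9 is a methylene group joined to N8 and C5, and the formal charges are gone.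

Barriers from the separated molecules, in electronic energy, in the gas phase, on geometries optimised at B3LYP-D3(BJ)/def2-SVP. This step's barrier reads 9.8 kcal/mol at B3LYP-D3(BJ)/def2-SVP and 12.0 kcal/mol at B3LYP-D3(BJ)/def2-TZVP, a move by +2.2 kcal/mol. Computed alike, 250 steps of its class show a median move of +1.9 kcal/mol; the middle eight tenths reach from +1.4 kcal/mol to +2.6 kcal/mol: this step lies inside that span. For a next step computed alike, put the B3LYP-D3(BJ)/def2-TZVP barrier at the B3LYP-D3(BJ)/def2-SVP barrier plus the class's median, allowance 0.7 kcal/mol: no fewer than eight of ten counted steps lay within the allowance. 2.2 kcal/mol is this step's miss with nothing added, 0.3 kcal/mol its miss with the median added (9.8 kcal/mol gives 11.7 kcal/mol, against 12.0 kcal/mol at B3LYP-D3(BJ)/def2-TZVP); the second is within the allowance. This step is itself among the 250 steps counted.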